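`NS(=O)(=O)c1nn2cc(-c3ccc(OC[CH:7]=[CH2:2])[c:4]c3)nc2s1`

The bonds at stake are C2-C4 and C2-C7, in the step drawn as `NS(=O)(=O)c1nn2cc(-c3ccc(OC[CH:7]=[CH2:2])[c:4]c3)nc2s1>>NS(=O)(=O)c1nn2cc(-c3ccc4[c:4](c3)[CH2:2][CH:7]CO4)nc2s1`: C2-C4 forms, and C2-C7 becomes single. C4 is the ring carbon that carries the unpaired electron, and it bears no hydrogen. One neighbour of C4 is the ring carbon bearing the ether oxygen; the other is a ring carbon with a hydrogen. The benzene ring also bears, para to that oxygen, two fused five-membered rings with sulfur and nitrogen atoms, and these carry the sulfonamide group. The oxygen is joined through a methylene group to C7, the inner alkene carbon, and C2 is the terminal methylene of the alkene. In the product, C2 links C4 to C7, and the unpaired electron is drawn on C7. In kind, the step is a closure of a six-membered ring by an aryl radical at an allyl group. What is the length of the double bond in question? The allyl group shows a C2-C7 distance of 1.32 Å at the reactant end. How far apart do C2 and C4 stand at the saddle point, and what length does C2-C7 have there? The geometry has C2-C4 of length 2.32 Å at the transition state, alongside C2-C7 measuring 1.35 Å in the transition structure. What do the two bonds look like in the product? The computed structure shows C2-C4 measuring 1.51 Å at the path's product end and C2-C7 measuring 1.48 Å at the product end. Now the energies: values are gas-phase electronic energy, counted from the path's first minimum. The energies and geometries were computed with a neural network potential named OrbMol v2. How high is the barrier of this step? The computation gives a 6.6 kcal/mol barrier. Where does the step finish? It closes with a reaction energy of -38.4 kcal/mol, between the minima at either end. One starting conformer lies behind the barrier. The potential aims to copy ωB97M-V in def2-TZVPD.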